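Let us start with the groups on the board, in the step `Fc1ccc([C:7]([CH:9]=[CH2:8])=[CH2:6])cc1.N#C/[CH:2]=[CH:5]/Cl>>N#C[C@H:2]1[CH2:6][C:7](c2ccc(F)cc2)=[CH:9][CH2:8][C@@H:5]1Cl`. C7 carries the fluorinated aryl group and is bonded to C6, a methylene end, and to C9, which is bonded to C8, the other methylene end. On the partner, C2 carries the cyano group and C5 carries the chlorine. Two new bonds close the ring, C8-C5 and C6-C2. C9-C7 rises to a double bond, while C7-C6, C8-C9 and C5-C2 each drop to a single bond. The product carries a ring of six atoms.

The step drawn here, read from left to right, is a Diels-Alder reaction.

What should the climb cost? The forecaster reasoned that the cyano group would lower the empty orbital of the alkene. It reasoned that the aryl group would raise the filled orbital of the diene. The forecaster argued that the diene would have to adopt its less favourable cisoid form. The forecaster thought that the aryl group would give up part of its conjugation on the way up, and that both costs would add to the barrier. And the overall energy change? The forecaster judged that turning two pi bonds into two sigma bonds should be strongly exothermic. It assumed that the remaining double bond would stay conjugated with the aryl ring, but it thought that the lost conjugation of the cyano group would trim the gain.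

Now we need a convention: the level is ωB97M-V/def2-TZVP//B3LYP-D3(BJ)/def2-SVP in the gas phase, the energies are given in electronic energy and a barrier is counted from the separated molecules, unless something else is named. The calculation gives an 18.0 kcal/mol barrier at ωB97M-V/def2-TZVP//B3LYP-D3(BJ)/def2-SVP in the gas phase, in electronic energy, above the separated molecules. On the height of the climb, the blind forecast of 20.5 kcal/mol for the barrier in electronic energy above the separated molecules at ωB97M-V/def2-TZVP//B3LYP-D3(BJ)/def2-SVP in the gas phase came out 2.5 kcal/mol too high.

From where do we count, though? A second start gives a 22.4 kcal/mol barrier at ωB97M-V/def2-TZVP//B3LYP-D3(BJ)/def2-SVP in the gas phase, in electronic energy, above the complex of the two partners.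

Next we keep the structures and change the level. Level after level on the same structures (the saddle point and the minima on both sides, from B3LYP-D3(BJ)/def2-SVP), the barrier in electronic energy above the separated molecules in the gas phase reads 11.1 kcal/mol at B3LYP-D3(BJ)/def2-SVP, 17.4 kcal/mol at M06-2X/def2-TZVP, 9.6 kcal/mol at PBE0-D3(BJ)/def2-SVP, 12.3 kcal/mol at PBE0-D3(BJ)/def2-TZVP and 18.0 kcal/mol at ωB97M-V/def2-TZVP. Let us take the shifts from the geometry's own level one at a time. Going from B3LYP-D3(BJ)/def2-SVP to M06-2X/def2-TZVP//B3LYP-D3(BJ)/def2-SVP, in electronic energy in the gas phase, raises the barrier, counted from the separated molecules, by 6.3 kcal/mol. Going from B3LYP-D3(BJ)/def2-SVP to PBE0-D3(BJ)/def2-SVP//B3LYP-D3(BJ)/def2-SVP, in electronic energy in the gas phase, lowers the barrier, counted from the separated molecules, by 1.5 kcal/mol, and going from B3LYP-D3(BJ)/def2-SVP to PBE0-D3(BJ)/def2-TZVP//B3LYP-D3(BJ)/def2-SVP, in electronic energy in the gas phase, raises the barrier, counted from the separated molecules, by 1.2 kcal/mol.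

The medium comes last. Going from the gas phase to a conductor-like polarizable continuum model of acetonitrile at B3LYP-D3(BJ)/def2-SVP, in electronic energy, moves the barrier, counted from the separated molecules, by 0.1 kcal/mol: the two values count as about the same, and going from the gas phase to the SMD (solvation model based on density) continuum model of acetonitrile at B3LYP-D3(BJ)/def2-SVP, in electronic energy, moves the barrier, counted from the separated molecules, by 0.8 kcal/mol: the two values count as about the same. Going from the gas phase to a conductor-like polarizable continuum model of toluene at B3LYP-D3(BJ)/def2-SVP, in electronic energy, moves the barrier, counted from the separated molecules, by 0.0 kcal/mol: the two values count as about the same, and going from the gas phase to the SMD (solvation model based on density) continuum model of toluene at B3LYP-D3(BJ)/def2-SVP, in electronic energy, moves the barrier, counted from the separated molecules, by 0.1 kcal/mol: the two values count as about the same.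

Where does the step lead? The path ends with a reaction energy of -40.9 kcal/mol at ωB97M-V/def2-TZVP//B3LYP-D3(BJ)/def2-SVP in the gas phase, in electronic energy, between the minima at the two ends of the path. We also have a reaction energy of -37.8 kcal/mol at B3LYP-D3(BJ)/def2-SVP in the gas phase, in electronic energy, between the minima at the two ends of the path. The step delivers a reaction energy of -50.7 kcal/mol at ωB97M-V/def2-TZVP//B3LYP-D3(BJ)/def2-SVP in the gas phase, in electronic energy, between the separate, relaxed molecules of the two sides. The blind forecast of -37.0 kcal/mol for the reaction energy in electronic energy between the separate, relaxed molecules of the two sides at ωB97M-V/def2-TZVP//B3LYP-D3(BJ)/def2-SVP in the gas phase came out 13.7 kcal/mol too high.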